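For the step `C/[CH:1]=[CH:9]\O.N/[N:3]=[CH:8]/N>>C[C@H:1]1[C@@H:9](O)[N:3](N)[C@H:8]1N`, in which C1-C8 and C9-N3 have to be made while C9-C1 and C8-N3 drop to single bonds, how far apart do the barriers from two kinds of calculation on one set of geometries lie, and what is to be allowed for on a next step of this sort?

Sorted by what happens to the bonds, this step stands with steps that start from two molecules, from a public data set, recomputed alike, in which likewise a carbon-carbon bond forms, a carbon-nitrogen bond forms, a carbon-carbon double bond becomes a single bond and a carbon-nitrogen double bond becomes a single bond. The sorting looks at the changing bonds and at which of them share an atom, at nothing beyond in the molecules; the members hold up to 10 non-hydrogen atoms.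

The enol `C/[CH:1]=[CH:9]\O` is a chain of three carbons with its double bond between C1 and C9. C1 carries a methyl group and a hydrogen, C9 carries a hydroxyl group and a hydrogen, and the methyl and hydroxyl groups stand on the same side of the double bond as drawn. The other reactant, `N/[N:3]=[CH:8]/N`, has its double bond between C8 and N3. C8 carries an amino group and a hydrogen, N3 carries a second amino group, and these two amino groups stand on opposite sides of the double bond as drawn. At the saddle point, C1, C9, N3 and C8 form a ring of four atoms. The product `C[C@H:1]1[C@@H:9](O)[N:3](N)[C@H:8]1N` is an azetidine, a saturated ring of four atoms running C1, C9, N3, C8, with the methyl group on C1, the hydroxyl group on C9 and an amino group on each of N3 and C8; C1, C9 and C8 are stereocentres as drawn.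

On geometries from B3LYP-D3(BJ)/def2-SVP throughout: electronic energies in the gas phase, with barriers from the separated molecules. The barrier of this step: 58.3 kcal/mol at M06-2X/def2-TZVP; 57.9 kcal/mol at ωB97M-V/def2-TZVP; the move, -0.4 kcal/mol. Over 85 steps of the class, computed alike, that change has a median of -1.0 kcal/mol; its middle eight tenths run from -2.0 kcal/mol to -0.4 kcal/mol: this step lies at the upper edge of that span. Take the barrier at M06-2X/def2-TZVP of a next step computed alike and add the median of its class; the barrier at ωB97M-V/def2-TZVP should lie within 1.0 kcal/mol of that: it held in eight of ten or more of these steps. Two distances for this step: 0.4 kcal/mol between its barriers at M06-2X/def2-TZVP and at ωB97M-V/def2-TZVP as they stand, 0.6 kcal/mol once the median is added (57.3 kcal/mol): the latter is within the allowance; on this step the median added makes the miss larger, not smaller. The 85 steps counted include this step.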